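Look at the two reactions as drawn before you ask for any number. The dimethylamino member is `[C-:1]#[O+:7].C=[C:9](N(C)C)[NH2:3]>>C=[C:9](N(C)C)[C:1](=[O:7])[NH2:3]`, and the vinyl member is `[C-:1]#[O+:7].C=C[C:9](=C)[NH2:3]>>C=C[C:9](=C)[C:1](=[O:7])[NH2:3]`. In both, carbon monoxide meets an amine whose nitrogen N3 sits on the alkene carbon C9. In the reactant C9 carries N3, a double bond to a methylene end, and one further group. In the product C1 stands between C9 and N3. The bonds C1-C9 and C1-N3 form, and C9-N3 breaks. What is changed? Only that further group on C9: a dimethylamino group in `C=C(N)N(C)C`, a vinyl group in `C=CC(=C)N`. It sits directly on an atom that gives up one bond and takes on another.

What would you expect from the structures alone? The forecaster reasoned that C9 would be left short of electrons while N3 shifts to C1. It thought that the group on C9 should matter through its support of that positive character. The forecaster argued that a nitrogen lone pair directly on C9 should support it better than a conjugated carbon-carbon double bond would. It expected the size of the dimethylamino group and its stabilising of the reactant to take back some of this advantage. The forecaster concluded that the dimethylamino member would have the lower barrier, by a moderate margin.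

A word on conventions: what follows is electronic energy at B3LYP-D3/TZVP in the gas phase wherever nothing else is named, with each barrier counted from the separate reactants, each as the data set optimised it on its own. The energies are the RGD1 data set's own, at B3LYP-D3/TZVP; the set assigned each saddle point to its reaction with a trained classifier and reports no path followed from any of them at a DFT level; bond orders and charges are ours, at B3LYP-D3(BJ)/def2-SVP on the data set's geometries. On which member comes out below: the blind forecast that the dimethylamino member would have the lower barrier holds: the barrier in electronic energy at B3LYP-D3/TZVP in the gas phase (above the separate reactants, each as the data set optimised it on its own) for the dimethylamino member, 75.6 kcal/mol, is lower than that for the vinyl member, 79.4 kcal/mol. As for the size of the gap, the blind forecast of 4.0 kcal/mol for the gap by which the dimethylamino member would lie below the other, both barriers taken in electronic energy at B3LYP-D3/TZVP in the gas phase (above the separate reactants, each as the data set optimised it on its own), came out 0.2 kcal/mol too large, which counts as a hit. Stated from one member to the other, the barrier in electronic energy at B3LYP-D3/TZVP in the gas phase (above the separate reactants, each as the data set optimised it on its own) of the dimethylamino member lies 3.8 kcal/mol below that of the vinyl member.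

Now set the two saddle points side by side. For what comes next, the bond orders are of Wiberg's kind, in the IAO basis and the charges are IAO charges, at B3LYP-D3(BJ)/def2-SVP on the data set's geometries. In each, C1, C9 and N3 form a three-membered ring, and the transition state is central in both members. The varied group stands on C9. The bond to ask about is C9-N3: the share of its change in bond order that C9-N3 has made at the transition state of the vinyl member, 45%, is smaller than that at the transition state of the dimethylamino member, 74%. How far has the new bond to C9 come? For C1-C9 the calculation finds that the share of its change in bond order that C1-C9 has made at the transition state of the dimethylamino member, 19%, is smaller than that at the transition state of the vinyl member, 70%. The remaining bond is C1-N3, and there the share of its change in bond order that C1-N3 has made at the transition state of the dimethylamino member, 84%, is larger than that at the transition state of the vinyl member, 58%. Inside each member you can also compare bonds. For the dimethylamino member, C1-N3 is further along than C1-C9 at the transition state of the dimethylamino member, and C9-N3 is further along than C1-C9 at the transition state of the dimethylamino member. For the vinyl member, C1-C9 is further along than C9-N3 at the transition state of the vinyl member.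

Where do the two steps come out in energy? Here the reaction energy in electronic energy at B3LYP-D3/TZVP in the gas phase (between the molecules of the two sides, each as the data set optimised it on its own) for the vinyl member, -21.4 kcal/mol, and that for the dimethylamino member, -21.5 kcal/mol, are about the same.

Then the charges on the three ring atoms. On nitrogen, the charge on N3 at the transition state of the vinyl member, -0.44 e, and that at the transition state of the dimethylamino member, -0.44 e, are about the same. On the substituted carbon, the charge on C9 at the transition state of the vinyl member, 0.12 e, is more negative than that at the transition state of the dimethylamino member, 0.18 e. On the carbon of carbon monoxide, the charge on C1 at the transition state of the vinyl member, 0.27 e, is more positive than that at the transition state of the dimethylamino member, 0.02 e. Which charge goes along with the barrier in this pair? In this pair the lower barrier in electronic energy at B3LYP-D3/TZVP in the gas phase goes with the less positive charge on C1 at the transition state.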